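Notes to self: one saddle point, several barriers.

Bonds to make in `CC(=O)[CH:9]=[N+:3]=[N-:6].CC(C)N(C)[C:4]#[N:5]>>CC(=O)[C@@H:9]1[N:3]=[N:6][N:5]=[C:4]1N(C)C(C)C`: C9-C4 and N6-N5. Nothing is drawn as breaking outright. C9-N3 drops to a single bond. C4-N5 is drawn triple on the left and double on the right. The two new bonds close a ring of five atoms in the product, running through C9, N3, N6, N5 and C4. The carbonyl group stays on C9, and the nitrogen on C4 keeps its isopropyl and methyl groups.

The step drawn here, read from left to right, is a 1,3-dipolar cycloaddition of a diazo compound to a cyano group.

Open questions for this step: how high is the barrier, what becomes of that number as the kind of energy changes, and from which zero is it counted?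

The convention for these notes: energies are given in electronic energy at ωB97M-V/def2-TZVP//B3LYP-D3(BJ)/def2-SVP in the gas phase and a barrier is counted from the separated molecules, unless something else is named. The rung to start from is a 24.3 kcal/mol barrier above the separated molecules, in electronic energy at ωB97M-V/def2-TZVP//B3LYP-D3(BJ)/def2-SVP in the gas phase.

Now up the ladder of energy kinds, one rung at a time, keeping the zero where it is. Next comes a 25.8 kcal/mol barrier above the separated molecules, in electronic energy with zero-point energy at ωB97M-V/def2-TZVP//B3LYP-D3(BJ)/def2-SVP in the gas phase. Behind it stands a 25.0 kcal/mol barrier above the separated molecules, in enthalpy at ωB97M-V/def2-TZVP//B3LYP-D3(BJ)/def2-SVP in the gas phase.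

The free energy of activation is the Gibbs energy of the saddle point minus that of the starting species, at a given temperature and standard state.

For this step the calculation has a 39.4 kcal/mol barrier above the separated molecules, in free energy (harmonic, 1 atm) at ωB97M-V/def2-TZVP//B3LYP-D3(BJ)/def2-SVP in the gas phase. Changing the treatment of the low modes brings a 40.0 kcal/mol barrier above the separated molecules, in free energy (low modes after Grimme, 1 atm) at ωB97M-V/def2-TZVP//B3LYP-D3(BJ)/def2-SVP in the gas phase. Moving the standard state gives a 37.5 kcal/mol barrier above the separated molecules, in free energy (harmonic, 1 M) at ωB97M-V/def2-TZVP//B3LYP-D3(BJ)/def2-SVP in the gas phase. With both changes in place comes a 38.1 kcal/mol barrier above the separated molecules, in free energy (low modes after Grimme, 1 M) at ωB97M-V/def2-TZVP//B3LYP-D3(BJ)/def2-SVP in the gas phase.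

All of that was counted from one zero. Two partners offer another: the complex they form, which is the minimum at the reactant end of the path. From that zero the electronic figure is a 31.6 kcal/mol barrier above the complex of the two partners, in electronic energy at ωB97M-V/def2-TZVP//B3LYP-D3(BJ)/def2-SVP in the gas phase. The free-energy figure from the complex stands at a 36.3 kcal/mol barrier above the complex of the two partners, in free energy (harmonic, 1 atm) at ωB97M-V/def2-TZVP//B3LYP-D3(BJ)/def2-SVP in the gas phase. With the low modes after Grimme, the count from the complex is a 34.5 kcal/mol barrier above the complex of the two partners, in free energy (low modes after Grimme, 1 atm) at ωB97M-V/def2-TZVP//B3LYP-D3(BJ)/def2-SVP in the gas phase.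

How far apart do the two zeros lie? Counted from the complex of the two partners the barrier in electronic energy at B3LYP-D3(BJ)/def2-SVP in the gas phase is 9.4 kcal/mol higher than counted from the separated molecules. The depth of the complex is no sharp number here: in a double-zeta basis close partners borrow each other's basis functions, and that lowers both the complex and the transition state by a few kcal/mol against the separated molecules.

Last, where the step leads. The path has a -7.1 kcal/mol reaction energy between the minima at the two ends of the path, in electronic energy at B3LYP-D3(BJ)/def2-SVP in the gas phase. The step shows a -10.7 kcal/mol reaction energy between the minima at the two ends of the path, in electronic energy at ωB97M-V/def2-TZVP//B3LYP-D3(BJ)/def2-SVP in the gas phase.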